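We put the step on the board, `C/[CH:9]=[CH:7]/[CH:5]=[CH:1]/COC/[CH:3]=[CH:2]/C(F)(F)F>>C[C@@H:9]1[CH:7]=[CH:5][C@@H:1]2COC[C@H:3]2[C@@H:2]1C(F)(F)F`, and read off what it asks for: two bonds have to be made, C9-C2 and C1-C3, and nothing is broken outright. C9-C7, C5-C1 and C2-C3 each drop to a single bond, and C7-C5 rises to a double bond.

As drawn, from left to right, this step is an intramolecular Diels-Alder reaction.

C9 carries the methyl group and C2 the trifluoromethyl group, while a methylene, an oxygen and a methylene link C1 to C3. The product has a six-membered carbon ring fused to a five-membered ring that holds the oxygen. At the saddle point the ring fusion is trans.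

That saddle point and the minima on both sides were optimised at B3LYP-D3(BJ)/def2-SVP, and every other level on our board is a single point on those geometries. What do we want to know? How high is the barrier at the level of the geometry, what does each other level give, and how far does each stand from that first value?

For our energies, what follows is electronic energy at B3LYP-D3(BJ)/def2-SVP in the gas phase wherever nothing else is named, with each barrier counted from the reactant at its lowest located minimum. The calculation gives a 21.9 kcal/mol barrier in electronic energy above the reactant at its lowest located minimum at B3LYP-D3(BJ)/def2-SVP in the gas phase. Next on the board stands a 29.6 kcal/mol barrier in electronic energy above the reactant at its lowest located minimum at B3LYP/def2-SVP//B3LYP-D3(BJ)/def2-SVP in the gas phase. The line beneath carries a 19.8 kcal/mol barrier in electronic energy above the reactant at its lowest located minimum at PBE0-D3(BJ)/def2-SVP//B3LYP-D3(BJ)/def2-SVP in the gas phase, and the one under it a 22.7 kcal/mol barrier in electronic energy above the reactant at its lowest located minimum at PBE0-D3(BJ)/def2-TZVP//B3LYP-D3(BJ)/def2-SVP in the gas phase. Then we write a 27.0 kcal/mol barrier in electronic energy above the reactant at its lowest located minimum at M06-2X/def2-TZVP//B3LYP-D3(BJ)/def2-SVP in the gas phase, and below that a 28.7 kcal/mol barrier in electronic energy above the reactant at its lowest located minimum at ωB97X-D/def2-TZVP//B3LYP-D3(BJ)/def2-SVP in the gas phase.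

What about the far end of the step? Our second column opens with a reaction energy in electronic energy between the separate, relaxed molecules of the two sides at B3LYP-D3(BJ)/def2-SVP in the gas phase that comes to -31.3 kcal/mol. Under it stand a reaction energy in electronic energy between the separate, relaxed molecules of the two sides at B3LYP/def2-SVP//B3LYP-D3(BJ)/def2-SVP in the gas phase that comes to -23.9 kcal/mol and a reaction energy in electronic energy between the separate, relaxed molecules of the two sides at PBE0-D3(BJ)/def2-SVP//B3LYP-D3(BJ)/def2-SVP in the gas phase that comes to -41.4 kcal/mol. Then come a reaction energy in electronic energy between the separate, relaxed molecules of the two sides at PBE0-D3(BJ)/def2-TZVP//B3LYP-D3(BJ)/def2-SVP in the gas phase that comes to -35.4 kcal/mol and a reaction energy in electronic energy between the separate, relaxed molecules of the two sides at M06-2X/def2-TZVP//B3LYP-D3(BJ)/def2-SVP in the gas phase that comes to -31.7 kcal/mol. The column closes with a reaction energy in electronic energy between the separate, relaxed molecules of the two sides at ωB97X-D/def2-TZVP//B3LYP-D3(BJ)/def2-SVP in the gas phase that comes to -33.1 kcal/mol.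

Now we go back to the barriers and measure each line against the level of the geometry, in the same order. At B3LYP-D3(BJ)/def2-SVP, in electronic energy, the D3(BJ) dispersion term lowers the barrier, counted from the reactant at its lowest located minimum, by 7.7 kcal/mol. On the next line, in electronic energy in the gas phase, the change from B3LYP-D3(BJ)/def2-SVP to PBE0-D3(BJ)/def2-SVP//B3LYP-D3(BJ)/def2-SVP lowers the barrier, counted from the reactant at its lowest located minimum, by 2.1 kcal/mol. In electronic energy in the gas phase, the change from B3LYP-D3(BJ)/def2-SVP to PBE0-D3(BJ)/def2-TZVP//B3LYP-D3(BJ)/def2-SVP moves the barrier, counted from the reactant at its lowest located minimum, by 0.8 kcal/mol, which counts as about the same. In electronic energy in the gas phase, the change from B3LYP-D3(BJ)/def2-SVP to M06-2X/def2-TZVP//B3LYP-D3(BJ)/def2-SVP raises the barrier, counted from the reactant at its lowest located minimum, by 5.1 kcal/mol. On the closing line, in electronic energy in the gas phase, the change from B3LYP-D3(BJ)/def2-SVP to ωB97X-D/def2-TZVP//B3LYP-D3(BJ)/def2-SVP raises the barrier, counted from the reactant at its lowest located minimum, by 6.9 kcal/mol.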